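The bonds to be made and broken in `c1cc([C:2]#[N+:1][N-:10][C:8]2=[C:6]([CH3:7])CCC2)ccn1>>c1cc(/[CH:2]=[N:1]/[N:10]=[C:8]2/CCC[C:6]2=[CH2:7])ccn1` are H7-C2 and H7-C7: H7-C2 forms, and H7-C7 breaks. As drawn, from left to right, this step is a [1,6] shift of hydrogen from a methyl group, cis to the dipole on the far carbon of the vinyl group, to the nitrile carbon of an N-vinyl nitrile imine, giving an azine. This shift is one of two rival steps of this nitrile imine, and this calculation does not show it to beat the other, ring closure to a 4H-pyrazole.

What is the reactant? It is a neutral molecule that carries two formal charges as drawn, a positive one on N1 and a negative one on N10. C2 is triply bonded to N1 and bears a pyridine ring, joined through the ring carbon opposite the ring nitrogen. C2 carries no hydrogen in the reactant. N10 stands between N1 and C8 and links the nitrile imine to a five-membered carbocycle.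

What sits at the other reacting atoms? C8 and C6 are the two alkene carbons of that ring, joined by a double bond, and the other three ring members are methylene groups. C8 bears N10. C6 bears the methyl group C7, and H7 is one of the three hydrogens on C7.

What is new in the product? C2 now bears the former H7 beside the pyridine ring, and N1-C2, triple in the reactant, is a double bond. C8-N10 rises to a double bond. C6-C8 drops to a single bond. C7-C6 rises to a double bond. C7 is now a methylene end outside the ring, with two hydrogens. The formal charges are gone.

Counted from the reactant at its lowest located minimum: electronic energies, gas phase, geometries from B3LYP-D3(BJ)/def2-SVP throughout. This step's barrier reads 29.0 kcal/mol at B3LYP/def2-SVP and 26.3 kcal/mol at B3LYP-D3(BJ)/def2-SVP, a move by -2.7 kcal/mol. In its class 99 steps are computed alike, median move -2.5 kcal/mol; eight of ten are found in the span from -3.3 kcal/mol to -0.9 kcal/mol: this step lies inside that span. For a next step computed alike, put the B3LYP-D3(BJ)/def2-SVP barrier at the B3LYP/def2-SVP barrier plus the class's median, allowance 1.6 kcal/mol: among the steps counted the allowance covered eight of ten or more. Taken as it is, this step's barrier at B3LYP/def2-SVP misses the one at B3LYP-D3(BJ)/def2-SVP by 2.7 kcal/mol; with the median added the sum reads 26.5 kcal/mol and misses by 0.2 kcal/mol: within the allowance. This step is itself among the 99 steps counted.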